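In `CO[C:5]1=[CH:8][CH2:4][O:3][C:6](=O)[CH2:2]1>>CO[C:5]([CH:8]=[CH2:4])=[CH2:2].O=[C:6]=[O:3]`, a methoxy group sits on C5, one end of the ring's carbon-carbon double bond to C8, which carries one hydrogen. C2, next to C5, is a methylene between that alkene carbon and the carbonyl carbon C6. C6 bears a carbonyl oxygen and the ring oxygen O3, and O3 is tied on its other side to C4, a second methylene, bonded to C8. The step drawn here, read from left to right, is a retro-hetero-Diels-Alder loss of carbon dioxide from a 3,6-dihydro-2-pyranone to a diene.

C2-C6 breaks and C4-O3 breaks, which opens the ring in two places. C2-C5 rises to a double bond, C8-C4 rises to a double bond, and C5-C8 drops to a single bond. O3-C6 rises to a double bond. The product side holds two separate molecules: the open-chain diene `[CH2:4]=[CH:8][C:5](=[CH2:2])OC`, with methylene ends at C2 and C4, and carbon dioxide `O=[C:6]=[O:3]`, made of C6, O3 and the carbonyl oxygen.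

Both levels are run on one set of geometries, from B3LYP-D3(BJ)/def2-SVP; the comparison is of electronic energies in the gas phase; each reaction energy is taken between the separate, relaxed molecules of the two sides. From B3LYP/def2-SVP to B3LYP-D3(BJ)/def2-SVP this step's reaction energy goes from -1.7 kcal/mol to 2.4 kcal/mol, a shift of +4.1 kcal/mol; the reaction energy's sign turns between the two levels. In this class, with 492 steps counted, the shift has its median at +4.3 kcal/mol; +3.6 kcal/mol to +5.9 kcal/mol holds eight of ten; this step is among those counted and lies inside that span. Given a further step of the class, add 4.3 kcal/mol to the value at B3LYP/def2-SVP, and the result estimates that step's reaction energy at B3LYP-D3(BJ)/def2-SVP, usually to within 1.6 kcal/mol, that span's farthest reach from its median; what the margin covers is the shift's spread among the counted steps, not the error of either level. This step by the rule: -1.7 kcal/mol plus 4.3 kcal/mol comes to 2.6 kcal/mol, against 2.4 kcal/mol at B3LYP-D3(BJ)/def2-SVP; the difference, 0.2 kcal/mol, is inside the margin.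

How often such an estimate holds was counted on some computed cases of the class; for further cases it may hold less often.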